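Student: When the four-membered ring of `C[CH:4]1[CH2:6][NH:9][CH:1]1N` comes apart into two pieces, what happens to its bonds along the way, and how high is the climb?

Tutor: Start with the ring itself. The reacting atoms are C1, C4, C6 and N9, and they are the four ring atoms of the molecule; written with labels it is `C[CH:4]1[CH2:6][NH:9][CH:1]1N`. C1 carries the amino group, C4 carries the methyl group, C6 is a methylene unit, and N9 is the ring nitrogen with its own hydrogen. The products are `C/[CH:4]=[CH:1]/N` and `[CH2:6]=[NH:9]`. Reading the two sides against each other tells you what has to happen. C4-C6 breaks. C1-N9 breaks. These two bonds lie opposite each other in the ring. The other two ring bonds stay and change character: C1-C4 rises to a double bond, and C6-N9 rises to a double bond. The whole event, in labels, is `C[CH:4]1[CH2:6][NH:9][CH:1]1N>>C/[CH:4]=[CH:1]/N.[NH:9]=[CH2:6]`.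

That leaves several things the drawing cannot tell you. How far has each of the two breaking bonds come at a given place on the path? Where on the path does the transition state lie? How high is it?

Two conventions are needed for that. For the bonds, bond orders are Wiberg bond orders in the IAO basis. For the energies, barriers are counted from the minimum at the reactant end of the path; unless something else is named they are given in electronic energy, in the gas phase, at B3LYP-D3(BJ)/def2-SVP.

Now walk along the path and watch the two breaking bonds, comparing their lengths and bond orders side by side. Look in the middle region: at 49% of the stretch of the path in which the bonds change the electronic energy at B3LYP-D3(BJ)/def2-SVP in the gas phase is 60.1 kcal/mol above the minimum at the reactant end of the path, with C4-C6 at 1.76 Å (bond order 0.83), C1-N9 at 2.28 Å (0.46).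

Where does each of the two bonds pass the midpoint of its own change? In the calculation, C1-N9 reaches half of its change at 48% of the stretch of the path in which the bonds change, and C4-C6 reaches half of its change at 60% of that stretch.

The next thing to ask is where the top of the path stands. The computed path shows that the transition state lies at 58% of that stretch. Which of the two bonds has come further there? The bond orders say that at the transition state, C1-N9 is further along than C4-C6. As for the character of that saddle point, judged by how far the bond changes have come, the transition state is late. And is there any pause between the two cleavages? Here along the path the bonds change in one stage.

Now the height you asked about. The top of this path corresponds to a barrier in electronic energy above the minimum at the reactant end of the path at B3LYP-D3(BJ)/def2-SVP in the gas phase that comes to 67.5 kcal/mol. A second energy evaluation on the same geometries yields a barrier in electronic energy above the minimum at the reactant end of the path at ωB97M-V/def2-TZVP//B3LYP-D3(BJ)/def2-SVP in the gas phase that comes to 69.1 kcal/mol.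

Finally, go to the product end and see what remains between the two fragments, again by reading C4-C6 and C1-N9: at 98% of the stretch of the path in which the bonds change the electronic energy at B3LYP-D3(BJ)/def2-SVP in the gas phase is 33.8 kcal/mol above the minimum at the reactant end of the path, with C4-C6 at 2.33 Å (bond order 0.08), C1-N9 at 2.64 Å (0.02).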